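Start with what hangs on the reacting atoms. In `CC(C)(C)/[CH:5]=[N+:2](/C)[O-:4]` the carbon C5 carries a tert-butyl group and a hydrogen, N2 carries a methyl group and the formal positive charge, and O4 carries the formal negative charge. In `CC(=O)[C:6]#[CH:3]` the alkyne carbon C6 bears the acetyl group, and C3 is the end carbon with only a hydrogen. C5-C6 forms and O4-C3 forms in the same step, C5-N2 drops to a single bond, C6-C3 drops to a double bond, and the outcome is `CC(=O)[C:6]1=[CH:3][O:4][N:2](C)[C@H:5]1C(C)(C)C`.

The forecaster reasoned, probably mistakenly, that this orientation would be the unfavourable one, with the nitrone carbon going to the acetyl-bearing carbon and the oxygen going to the end carbon; polarity in fact favours this pairing of the nucleophilic oxygen with the electrophilic end of the alkyne. It also expected the tert-butyl group on the nitrone carbon to get in the way of the incoming alkyne and of the acetyl group. The forecaster concluded that the barrier should lie somewhat above what it thought usual for such additions. For the reaction energy, the forecaster argued that trading two pi bonds for two sigma bonds should release energy, and that closeness of the tert-butyl and acetyl groups would take some of it back.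

A word on bookkeeping comes next: energies are given in electronic energy at ωB97M-V/def2-TZVP//B3LYP-D3(BJ)/def2-SVP in the gas phase, unless something else is named, and a barrier is counted from the separated molecules. For the climb to the saddle point the calculation gives a barrier of 9.8 kcal/mol in electronic energy above the separated molecules at ωB97M-V/def2-TZVP//B3LYP-D3(BJ)/def2-SVP in the gas phase. On the height of that climb, the blind forecast of 21.0 kcal/mol for the barrier in electronic energy above the separated molecules at ωB97M-V/def2-TZVP//B3LYP-D3(BJ)/def2-SVP in the gas phase was 11.2 kcal/mol too high. The product side comes out with a -58.2 kcal/mol reaction energy in electronic energy between the separate, relaxed molecules of the two sides at ωB97M-V/def2-TZVP//B3LYP-D3(BJ)/def2-SVP in the gas phase. The blind forecast of -38.0 kcal/mol for the reaction energy in electronic energy between the separate, relaxed molecules of the two sides at ωB97M-V/def2-TZVP//B3LYP-D3(BJ)/def2-SVP in the gas phase was 20.2 kcal/mol too high.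

That barrier is only one way of quoting this saddle point. Zero-point energy is the vibrational energy that a molecule keeps even in its lowest state. With it included, going from electronic energy to electronic energy with zero-point energy at B3LYP-D3(BJ)/def2-SVP in the gas phase raises the barrier, counted from the separated molecules, by 1.4 kcal/mol. As for the enthalpy, going from electronic energy to enthalpy at B3LYP-D3(BJ)/def2-SVP in the gas phase moves the barrier, counted from the separated molecules, by 0.9 kcal/mol, which counts as about the same. The free energy is another matter: going from electronic energy to free energy (harmonic, 1 atm) at B3LYP-D3(BJ)/def2-SVP in the gas phase raises the barrier, counted from the separated molecules, by 14.0 kcal/mol. With the other treatment of the low modes and the other standard state, one arrives at a barrier of 22.9 kcal/mol in free energy (low modes after Grimme, 1 M) above the separated molecules at ωB97M-V/def2-TZVP//B3LYP-D3(BJ)/def2-SVP in the gas phase.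

The choice of method is the remaining variable: keeping the structures of the saddle point and of the minima on both sides as B3LYP-D3(BJ)/def2-SVP gave them, the barrier in electronic energy above the separated molecules in the gas phase is 4.4 kcal/mol at B3LYP-D3(BJ)/def2-SVP, 3.2 kcal/mol at PBE0-D3(BJ)/def2-SVP, 6.9 kcal/mol at ωB97X-D/def2-SVP and 9.8 kcal/mol at ωB97M-V/def2-TZVP.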